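`CC[C:7](=[CH2:6])[CH2:5][C:8](C)(N)[NH2:1]`

The ring to keep in mind belongs to the saddle point: six reacting atoms, N1, H1, C6, C7, C5 and C8, in that order around it, for the step drawn as `CC[C:7](=[CH2:6])[CH2:5][C:8](C)(N)[NH2:1]>>[H]/[N:1]=[C:8](/C)N.CC[C:7]([CH3:6])=[CH2:5]`. Sorted by what happens to the bonds, this step stands with steps that start from one molecule, from two public data sets, recomputed at one level, in which likewise a carbon-hydrogen bond forms, a carbon-carbon bond breaks, a hydrogen-nitrogen bond breaks, a carbon-carbon single bond becomes a double bond, a carbon-nitrogen single bond becomes a double bond and a carbon-carbon double bond becomes a single bond. In the steps of one class the same bonds change and the same ones share an atom; the members have at most 10 non-hydrogen atoms.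

The starting material, `[CH2:6]=[C:7](CC)[CH2:5][C:8](C)(N)[NH2:1]`, is one open-chain molecule with an alkene and a carbon carrying two amino groups. C8 is that carbon: it bears a methyl group, the amino group of N1, a second amino group without a label, and the methylene C5. C5 links C8 to C7. C7 is the inner alkene carbon; it bears an ethyl group and is double-bonded to the terminal methylene C6. N1 carries two hydrogens, and H1 is one of them.

On the hydrogen side, C6-H1 forms and N1-H1 breaks. In the skeleton, C8-C5 breaks, and that cuts the molecule in two. C8-N1 rises to a double bond. C7-C5 rises to a double bond, and C6-C7 drops to a single bond. The piece containing C8 is acetamidine, `[H]/[N:1]=[C:8](/C)N`, where N1 holds one hydrogen. The piece containing C7 is the alkene `[CH2:5]=[C:7]([CH3:6])CC`, where C5 is the new terminal methylene and C6 is a methyl group.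

In this class one molecule passes through the saddle point; its barriers here are measured from the minimum at the reactant end of the path, at B3LYP-D3(BJ)/def2-SVP, on that level's own geometries and harmonic frequencies, the gas ideal at 1 atm, 298.15 K. To the electronic barrier are added the changes in zero-point energy and thermal enthalpy and the entropy term, which is minus the temperature times the change in entropy. This step's barrier goes from 34.3 kcal/mol in electronic energy to 30.1 kcal/mol in free energy: by -4.2 kcal/mol. The class is counted over 44 steps: their median correction is -4.2 kcal/mol, and four in five of them fall between -5.0 kcal/mol and -2.7 kcal/mol; the step told here lies inside that range. An estimate for a further step of the class: its electronic barrier with 4.2 kcal/mol taken off, give or take 1.5 kcal/mol; at least four counted steps in five bear that out. Applied here the rule yields 30.1 kcal/mol, the calculation 30.1 kcal/mol; that leaves 0.0 kcal/mol, which is inside the margin. This step's electronic barrier is better taken from ωB97M-V/def2-TZVP, which on the same geometries gives 44.6 kcal/mol.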